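Where between its two ends does the transition state of the step `CC[S@@H+:8][Si-:1](c1cccnc1)c1cccnc1>>CC[S:8][SiH:1](c1cccnc1)c1cccnc1` lie? The step drawn here, read from left to right, is a shift of a hydrogen from sulfur to silicon in the Lewis adduct of a silylene with a single thiol molecule, the second half of the insertion into the S-H bond, computed in the gas phase. The drawn structures define the task. On the left, S8 carries a formal positive charge and bears the ethyl group, H8 and Si1, while Si1 carries a formal negative charge and bears two pyridine rings, each joined through a ring carbon. On the right, both formal charges are gone: S8 holds the ethyl group and Si1, and Si1 holds the former H8 beside its two rings. The Si1-H8 bond forms and the S8-H8 bond breaks, so H8 moves between two atoms that remain joined to each other. What distances does H8 have to these atoms at the saddle point, how far has each bond changed there, and how is charge shared among the three atoms?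

The optimised saddle point has a single imaginary frequency of 813i cm-1. Its geometry places H8 at 1.67 Å for Si1-H8 and 1.61 Å for S8-H8 at the transition state. For comparison, the ends of the path have an S8-H8 distance of 1.35 Å at the reactant end of the path and an Si1-H8 distance of 1.50 Å at the product end of the path. The bond orders are of Wiberg's kind, in the IAO basis and the charges are IAO charges, at B3LYP-D3(BJ)/def2-SVP. How far has each bond changed by this point? The saddle point has an Si1-H8 bond order of 0.51 at the transition state and an S8-H8 bond order of 0.45. Si1-H8 stands at 57% of its change in bond order, and S8-H8 stands at 56% of its change in bond order. Si1-H8 and S8-H8 are about equally far along at the transition state, with a synchronicity of 0.99 at the transition state. The two forming and breaking bonds have made 56% of their change in bond order on average at the transition state, and this is a central transition state. Along the path the bonds change in one stage. The Si1-S8 bond is drawn single on both sides, and the saddle point has an Si1-S8 bond order of 0.71 at the transition state.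

How is charge redistributed as H8 crosses? On silicon the comparison is 0.27 e on Si1 at the reactant end of the path against 0.47 e on Si1 at the transition state. On sulfur it is 0.17 e on S8 at the reactant end of the path against -0.06 e on S8 at the transition state. The migrating hydrogen has 0.09 e on H8 at the reactant end of the path against 0.06 e on H8 at the transition state.

How high is the climb to this saddle point, and where does the step end? Unless the sentence names something else, read every energy as electronic energy at ωB97M-V/def2-TZVP on geometries from B3LYP-D3(BJ)/def2-SVP in the gas phase and every barrier as measured from the reactant at its lowest located minimum. Reaching the saddle point takes a barrier of 17.2 kcal/mol at ωB97M-V/def2-TZVP//B3LYP-D3(BJ)/def2-SVP in the gas phase, in electronic energy, above the reactant at its lowest located minimum. The path ends with a -48.8 kcal/mol reaction energy at ωB97M-V/def2-TZVP//B3LYP-D3(BJ)/def2-SVP in the gas phase, in electronic energy, between the reactant and the product, each at its lowest located minimum.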